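How does the triazine `[cH:1]1[cH:5][n:6][n:8][cH:10][n:3]1` add to the vinyl ketone `[CH2:2]=[CH:11]C(=O)c1ccco1`, and what does the step cost?

Let us start with what the drawing tells us. The six-membered ring runs C1, C5, N6, N8, C10, N3 and back to C1, so it holds three carbons and three nitrogens, and each of the carbons bears one hydrogen. C5 has C1 and N6 as its ring neighbours, and C10 sits between N8 and N3. In the other partner, C2 is a bare methylene end, while C11 carries the carbonyl group, which leads on to a furan ring.

Now the bonds. C5-C11 and C10-C2 are the two new bonds. C11-C2 drops to a single bond, and N6-N8 and C1-N3 each rise to a double bond. C5-N6, N8-C10, C1-C5 and C10-N3 drop to single bonds. C5 and C10 end up as bridgeheads, linked by three bridges: N6 and N8, C1 and N3, C11 and C2.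

What would one expect from these structures alone? The forecaster reasoned that the triazine would have to give up the stabilization of its ring. It reasoned that the enone would be electron-poor itself and that the electronic match would be mediocre. It expected a barrier that would have to pay for both. The forecaster thought that C10 would be the most electron-deficient carbon of the triazine. It mistakenly thought that C2 would carry most of the donor character of the alkene, whereas the β carbon of an enone is the electrophilic end. On the forecaster's premise, that pairing should close first, with C5-C11 coming behind at the encumbered C11. The forecaster judged that the gap would stay moderate, so it expected one continuous stage. Disrupting the ring should demand a good deal of bond formation, so the transition state should sit roughly midway along the path.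

Now let us walk the path from the reactant end. What follows is electronic energy at B3LYP-D3(BJ)/def2-SVP in the gas phase wherever nothing else is named, with each barrier counted from the complex of the two partners. The bond orders are of Wiberg's kind, in the IAO basis. The two carbon-carbon contacts are the thing to watch: at 24% of the stretch of the path in which the bonds change the electronic energy at B3LYP-D3(BJ)/def2-SVP in the gas phase is 14.5 kcal/mol above the complex of the two partners, with C5-C11 at 2.49 Å (bond order 0.10), C10-C2 at 2.37 Å (0.14).

Where does the transition state lie? The transition state comes at 54% of the stretch of the path in which the bonds change. As for its place on the path, the blind forecast that the transition state would be central holds: judged by how far the bond changes have come, the transition state is central. The height of that saddle comes out as a 22.0 kcal/mol barrier in electronic energy above the complex of the two partners at B3LYP-D3(BJ)/def2-SVP in the gas phase, beside a 23.8 kcal/mol barrier in electronic energy above the complex of the two partners at ωB97M-V/def2-TZVP//B3LYP-D3(BJ)/def2-SVP in the gas phase. Regarding the height, the blind forecast of 27.0 kcal/mol for the barrier in electronic energy above the complex of the two partners at B3LYP-D3(BJ)/def2-SVP in the gas phase came out 5.0 kcal/mol too high.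

Do the two new bonds change together or one after the other? C10-C2 is half changed at 56% of the stretch of the path in which the bonds change, and C5-C11 is half changed at 62% of that stretch. The blind forecast that C10-C2 would change before C5-C11 along the path has the numbers leaning its way: they put C10-C2 ahead, though not by enough on every measure for a firm call.

Then look at the same two contacts once more: at 77% of the stretch of the path in which the bonds change the electronic energy at B3LYP-D3(BJ)/def2-SVP in the gas phase is 13.8 kcal/mol above the complex of the two partners, with C5-C11 at 1.99 Å (bond order 0.64), C10-C2 at 1.77 Å (0.77).

And the path as a whole? The blind forecast that the path would run in one stage holds: along the path the bonds change in one stage.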